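I read the groups on the reacting atoms from the drawing: `N#CC/[CH:5]=[CH:8]\[CH2:9][O:6][C:1](C(F)(F)F)=[NH:2]>>N#CC[C@H:5]([CH:8]=[CH2:9])[NH:2][C:1](C(F)(F)F)=[O:6]`. C1 carries the trifluoromethyl group. It is double-bonded to N2 and single-bonded to O6. O6 sits on the methylene carbon C9. C9 is joined to C8, and C8 is double-bonded to C5. C5 carries the cyanomethyl group. N2 has only C1 as a heavy neighbour, and C5 is the far end of the alkene. So I commit to the bond changes. N2-C5 forms. O6-C9 breaks. C1-O6 rises to a double bond and N2-C1 drops to a single bond. C9-C8 rises to a double bond and C8-C5 drops to a single bond.

The step drawn here, read from left to right, is a [3,3]-sigmatropic rearrangement of an allylic imidate to an amide (the Overman type).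

Now the reasoning from the structures alone. The forecaster expected a single transition state with no intermediate. It reasoned that the trifluoromethyl group on C1 would lend the transition state some zwitterionic character. It thought the allyl fragment would gain some cationic character. It argued that O6-C9 should therefore loosen slightly ahead of N2-C5. The forecaster judged the amide to be much more stable than the imidate, so the transition state should sit early. It expected the new N2-C5 distance to be still long there. It reasoned that the trifluoromethyl group would weaken N2 as a nucleophile and raise the barrier somewhat.

I go to the path. At the transition state N2, C1, O6, C9, C8 and C5 form a ring of six atoms, a chair. Energies are given in electronic energy at B3LYP-D3(BJ)/def2-SVP in the gas phase and a barrier is counted from the minimum at the reactant end of the path, unless something else is named. The bond orders are of Wiberg's kind, in the IAO basis.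

I watch N2-C5 and O6-C9 along the way. Here is the pair near the start: 3% into the stretch of the path in which the bonds change, the electronic energy at B3LYP-D3(BJ)/def2-SVP in the gas phase stands at 21.5 kcal/mol above the minimum at the reactant end of the path; N2-C5 is 2.54 Å long (bond order 0.04), O6-C9 is 1.53 Å long (0.82).

Where does the transition state lie? The transition state lies at 43% of the stretch of the path in which the bonds change. The blind forecast that the transition state would be early does not hold: the two forming and breaking bonds have made 45% of their change in bond order at the transition state, on average: by that measure (under 40% early, over 60% late) it is central; where it lies on the way, in per cent of the stretch, is another measure.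

How high is that saddle point? The climb comes out as a barrier of 40.4 kcal/mol at ωB97M-V/def2-TZVP//B3LYP-D3(BJ)/def2-SVP in the gas phase, in electronic energy, above the minimum at the reactant end of the path. Beside it stands a barrier of 35.5 kcal/mol at B3LYP-D3(BJ)/def2-SVP in the gas phase, in electronic energy, above the minimum at the reactant end of the path. The blind forecast of 30.0 kcal/mol for the barrier in electronic energy above the minimum at the reactant end of the path at B3LYP-D3(BJ)/def2-SVP in the gas phase lies 5.5 kcal/mol under the calculated value.

Do the two bonds change together or one after the other? The blind forecast that O6-C9 would change before N2-C5 along the path holds: along the path N2-C5 lags behind O6-C9. O6-C9 has made half of its change by 37% of the stretch of the path in which the bonds change; N2-C5 has made half of its change by 58% of that stretch. At the transition state, O6-C9 is further along than N2-C5.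

On the shape of the path, the blind forecast that the path would run in one stage holds: the path has a single stage.

I return to N2-C5 and O6-C9 once more: 98% into the stretch of the path in which the bonds change, the electronic energy at B3LYP-D3(BJ)/def2-SVP in the gas phase stands at 10.5 kcal/mol above the minimum at the reactant end of the path; N2-C5 is 1.59 Å long (bond order 0.88), O6-C9 is 2.42 Å long (0.03).

At 98% of that stretch the path is not yet at its end: the energy there lies 25.5 kcal/mol above the minimum at the product end of the path. The calculation gives a reaction energy of -15.0 kcal/mol at B3LYP-D3(BJ)/def2-SVP in the gas phase, in electronic energy, between the minima at the two ends of the path.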